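A: Take the groups on the reacting atoms in `CC(=O)OC[N+:9]([C-:8](C)[CH:7]=[CH2:2])=[CH2:5]>>CC(=O)OC[N:9]1[C:8](C)=[CH:7][CH2:2][CH2:5]1`. N9 carries an acetoxymethyl group and stands double-bonded to C5, a methylene end. C8 sits next to N9 and carries a methyl group and a vinyl group, whose terminal methylene is C2.

B: What formal charges do the drawn structures carry?

A: N9 carries a plus and C8 a minus in the reactant; the product carries neither.

B: Which bonds must change?

A: C5-C2 forms. C8-C7 rises to a double bond. C7-C2 drops to a single bond, and N9-C5 drops to a single bond as well. The product holds a five-membered ring. The step drawn here, read from left to right, is a 1,5-electrocyclisation of a C-vinyl azomethine ylide.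

B: Then the open questions. Which number do we call the barrier of this one saddle point, how high is it, how far does it move on the same structures at other levels, and where does the step end?

A: We need one stated convention: unless something else is named, barriers are counted from the reactant at its lowest located minimum and given in electronic energy, in the gas phase, at ωB97M-V/def2-TZVP//B3LYP-D3(BJ)/def2-SVP.

B: Counted that way, how high is the climb?

A: The step faces an 8.9 kcal/mol barrier in electronic energy above the reactant at its lowest located minimum at ωB97M-V/def2-TZVP//B3LYP-D3(BJ)/def2-SVP in the gas phase.

B: And the same structures at the other levels?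

A: One set of structures, the saddle point and the minima on both sides as optimised at B3LYP-D3(BJ)/def2-SVP, gives a barrier in electronic energy above the reactant at its lowest located minimum in the gas phase of 10.1 kcal/mol at B3LYP-D3(BJ)/def2-SVP, 9.6 kcal/mol at B3LYP/6-31G(d), 9.4 kcal/mol at PBE0-D3(BJ)/def2-SVP, 8.5 kcal/mol at ωB97X-D/def2-SVP and 8.9 kcal/mol at ωB97M-V/def2-TZVP.

B: Now set each of those against the level of the geometries themselves, one at a time.

A: First, from B3LYP-D3(BJ)/def2-SVP to B3LYP/6-31G(d)//B3LYP-D3(BJ)/def2-SVP the barrier, counted from the reactant at its lowest located minimum, moves by 0.5 kcal/mol: the two values count as about the same; both barriers are in electronic energy in the gas phase.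

B: The next one?

A: Next, from B3LYP-D3(BJ)/def2-SVP to PBE0-D3(BJ)/def2-SVP//B3LYP-D3(BJ)/def2-SVP the barrier, counted from the reactant at its lowest located minimum, moves by 0.7 kcal/mol: the two values count as about the same; both barriers are in electronic energy in the gas phase.

B: And the third?

A: Then, from B3LYP-D3(BJ)/def2-SVP to ωB97X-D/def2-SVP//B3LYP-D3(BJ)/def2-SVP the barrier, counted from the reactant at its lowest located minimum, falls by 1.6 kcal/mol; both barriers are in electronic energy in the gas phase.

B: Where does the step lead?

A: The step has a reaction energy that comes to -50.6 kcal/mol in electronic energy between the minima at the two ends of the path at B3LYP-D3(BJ)/def2-SVP in the gas phase. The step shows a reaction energy that comes to -57.7 kcal/mol in electronic energy between the minima at the two ends of the path at ωB97M-V/def2-TZVP//B3LYP-D3(BJ)/def2-SVP in the gas phase.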